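`COC[N:3]=[N+:8]=[N-:4].FC(F)C[C:6]#[CH:5]>>COC[n:3]1[n:8][n:4][c:6](CC(F)F)[cH:5]1`

`COC[N:3]=[N+:8]=[N-:4].FC(F)(F)OC[C:6]#[CH:5]>>COC[n:3]1[n:8][n:4][c:6](COC(F)(F)F)[cH:5]1`

As drawn, from left to right, either reaction is a 1,3-dipolar cycloaddition of an azide to an alkyne.

Both reactions start from the same azide, a chain of three nitrogens, N3, N8 and N4, with a methoxymethyl group on N3. The partner in each is a terminal alkyne, with its hydrogen on C5 and its side chain on C6. Two bonds form in the difluoromethyl member and in the trifluoromethoxy member alike: N3-C5 and N4-C6. No bond breaks as drawn, and every atom of the two molecules ends up in the product.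

The side chain is where the two members differ. C6 carries a methylene in both. In the difluoromethyl member that methylene holds a difluoromethyl group, a carbon with two fluorines and a hydrogen. In the trifluoromethoxy member it holds a trifluoromethoxy group, an oxygen bonded to a carbon with three fluorines. The changed group stands on no reacting atom but on an atom next to one: the methylene lies between it and C6.

Each product is a triazole, a five-membered ring of N3, N8, N4, C6 and C5. N3 keeps the methoxymethyl group, C5 keeps its hydrogen, and C6 keeps the side chain with the changed group on it.

Gaps of 1.0 kcal/mol or less are left uncalled; the barriers are given in electronic energy, in the gas phase; both levels use one set of geometries, optimised at B3LYP-D3(BJ)/def2-SVP; a barrier means, for both members, the height above the separated molecules.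

For the difluoromethyl member the barrier at B3LYP-D3(BJ)/def2-SVP is 13.0 kcal/mol, for the trifluoromethoxy member it is 11.0 kcal/mol; the gap is 2.0 kcal/mol, and the lower barrier is the trifluoromethoxy member's.

At B3LYP-D3(BJ)/def2-TZVP, the difluoromethyl member has a barrier of 17.2 kcal/mol and the trifluoromethoxy member one of 14.9 kcal/mol: the trifluoromethoxy member has the lower barrier, by 2.3 kcal/mol.

The difluoromethyl member's barrier moves by +4.2 kcal/mol from B3LYP-D3(BJ)/def2-SVP to B3LYP-D3(BJ)/def2-TZVP, the trifluoromethoxy member's by +3.9 kcal/mol; the gap, the trifluoromethoxy member's barrier less the difluoromethyl member's, goes from -2.0 kcal/mol to -2.3 kcal/mol: a move of 0.3 kcal/mol.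

With 697 pairs of 504 reactions of this class counted, a single barrier moves by a median of 3.9 kcal/mol, the gap of a pair by a median of 0.3 kcal/mol, signs left aside; eight of ten gaps stay within 0.7 kcal/mol; of the 370 pairs whose gap is called at B3LYP-D3(BJ)/def2-SVP, the order at B3LYP-D3(BJ)/def2-TZVP is the same in 296, the reverse in 1 and too close to call in 73; this pair is one of those counted.

Turning to a further pair of the class, the gap at B3LYP-D3(BJ)/def2-SVP stands for the gap at B3LYP-D3(BJ)/def2-TZVP, give or take 0.7 kcal/mol in eight cases of ten; a barrier by itself moves by 3.9 kcal/mol in the median, at least twice as far as a gap (0.3 kcal/mol); none of these numbers says how accurate either level is.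

This pair's own move of the gap, 0.3 kcal/mol, lies within the 0.7 kcal/mol that covers eight cases of ten; and the order stands: the lower barrier is the trifluoromethoxy member's at B3LYP-D3(BJ)/def2-SVP and at B3LYP-D3(BJ)/def2-TZVP.

How often such an estimate holds was counted on some computed cases of the class; for further cases it may hold less often.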